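Student: Which atoms react in this step, and what sits on each of them?

Tutor: Take the step as drawn: `O=c1o[cH:3][cH:6][cH:1][cH:4]1.N#Cc1ccc([CH:8]=[CH2:7])cc1>>N#Cc1ccc([C@@H:8]2[C@@H:3]3OC(=O)[C@@H:4]([CH:1]=[CH:6]3)[CH2:7]2)cc1`. As drawn, from left to right, this step is a Diels-Alder reaction of a 2-pyrone with an alkene.

Begin with the groups at the reacting atoms. The pyrone is a ring of six atoms, with a ring oxygen and a carbonyl carbon side by side. C3 is the ring carbon bonded to that ring oxygen, and C4 is the ring carbon bonded to the carbonyl carbon. Each of these two carries one hydrogen, and C6 and C1 lie between them, with one hydrogen each. The alkene partner is a vinyl group on a benzene ring, and that ring has a cyano group at the position opposite the vinyl group. C8 is the alkene carbon bearing the benzene ring and one hydrogen, while C7 is the methylene end.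

The product side holds one molecule. C4-C7 forms between the methylene end and the carbon next to the carbonyl carbon. C3-C8 forms between the carbon on the ring oxygen and the carbon bearing the benzene ring. C6-C3 drops to a single bond, C4-C1 drops to a single bond, and C7-C8 drops to a single bond, while C1-C6 rises to a double bond. In this bicyclic lactone, C3 and C4 are the bridgeheads, linked through the ring oxygen and carbonyl carbon, through C6 and C1, and through C8 and C7. The drawing fixes the configuration at C3, C4 and C8.

The class is one in which two molecules become one; both reaction energies are differences between the separate, relaxed molecules of the two sides, product side less reactant side; the geometries, the harmonic frequencies and the energies all come from one level, B3LYP-D3(BJ)/def2-SVP in the gas phase. A correction of +4.6 kcal/mol leads from this step's reaction energy of -22.9 kcal/mol in electronic energy to -18.3 kcal/mol with zero-point energy. Zero-point energy is what vibrations hold even at absolute zero; one molecule made from two has more vibrations than the two had together. Over all 22,029 computed steps in which two molecules become one, whatever their class, none larger than 28 non-hydrogen atoms, the middle one of the corrections is +4.5 kcal/mol; four in five stay between +3.4 kcal/mol and +5.6 kcal/mol; for a similar step of a class not counted here: add 4.5 kcal/mol to its electronic reaction energy; margin 1.1 kcal/mol. That count is mostly of cycloadditions, though, and a whole class of any kind can lie outside its margin. In this one class 317 steps are counted: median correction +4.5 kcal/mol, four fifths of them between +4.1 kcal/mol and +4.9 kcal/mol; the step told here stands inside that range. To estimate the reaction energy with zero-point energy of a further step of this class, add 4.5 kcal/mol to its electronic reaction energy and allow 0.4 kcal/mol, that range's farthest reach from its median; both margins are on the correction between the two kinds of energy, neither on the level's own error. For this step the coarser estimate is -18.4 kcal/mol, the computed value -18.3 kcal/mol: 0.1 kcal/mol away, inside the coarser rule's margin of 1.1 kcal/mol. The class's rule, worked likewise: -22.9 kcal/mol plus 4.5 kcal/mol gives -18.4 kcal/mol, 0.1 kcal/mol from the computed -18.3 kcal/mol, inside the class's margin of 0.4 kcal/mol; here the two rules come equally near.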